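I start with what touches the metal. Here is the step: `[RhH:1]<-1(<-[P](C)(C)C)(<-[C-]#[O+])(<-[CH2:2]=[CH:3]1[C@H](/C=C\c1ccc(O)cc1)c1ccc(OC)c(c1)O)<-[C-]#[O+]>>[Rh:1](<-[C-]#[O+])(<-[P](C)(C)C)(<-[C-]#[O+])[C@H:3]([C@@H](c1ccc(OC)c(c1)O)/C=C\c1ccc(cc1)O)[CH3:2]`. The ligands on Rh1 at the start include trimethylphosphine and two carbon monoxide ligands. H1 also sits on Rh1, and C2 and C3 hold the alkene side-on. A neural network potential named OrbMol v2 provided both geometries and energies. C3 carries a stereocentre with a methoxyphenol ring and a styryl arm ending in a phenol. What happens here is an insertion of an alkene into a rhodium-hydrogen bond that gives the branched alkyl. By the drawing, C2-H1 forms, and Rh1-H1 and Rh1-C2 break. At the start the alkene lies across the line from Rh1 to H1, so its turn is part of the climb.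

The forecaster saw a note on the starting form, the drawing and the kind of step, and no number. It pictured the alkene in the metal's equatorial plane with the hydride axial, and it held that the alkene had to rotate into the plane of the metal-hydrogen bond before the hydrogen could move. That rotation would cost energy, it reasoned, because the metal would then give less electron density to an alkene already competing with the carbonyls, while the transfer itself came easily to a late metal with a hydride's spherical orbital. It then weighed the branched outcome: the metal stayed on the substituted carbon, next to a stereocentre carrying an aryl and a styryl arm, and that crowding against the phosphine and carbonyls added to the barrier compared with the linear route. The product, it judged, was an unsaturated secondary alkyl that traded a metal-hydrogen bond and the alkene's hold for a carbon-hydrogen bond and a hindered metal-carbon bond, with a weak contact from the styryl alkene or aryl ring recovering only a little, and it called the step slightly uphill. It placed the saddle point late along the rotation, with the hydrogen bridging, the metal-hydrogen bond stretched only a little and the forming carbon-hydrogen bond still long.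

One arrangement of the ligands was computed. OrbMol v2 was fitted to ωB97M-V/def2-TZVPD; a small network trained at this level on like steps corrected the electronic energies. I read the energies now. Gas-phase electronic energy is meant, counted from the first minimum. I get a barrier of 15.6 kcal/mol. One starting conformer lies behind the barrier. On the barrier the forecaster said 14.0 kcal/mol, which is 1.6 kcal/mol too low. The step ends 5.3 kcal/mol below its start, and that leaves 20.9 kcal/mol for the reverse step. For end minus start the guess was 4.0 kcal/mol, 9.3 kcal/mol too high. Electronic energies include no zero-point energy, and a hydrogen moves in this step.

Now the hydrogen. Rh1-H1 moves from 1.57 Å at the start to 1.62 Å at the transition state. The guess for Rh1-H1 at the saddle, 1.64 Å, proved 0.02 Å too long. At the transition state C2-H1 is 1.61 Å, at the end 1.09 Å. For C2-H1 in the transition state the guess stood at 1.70 Å, 0.09 Å too long. Then the carbons. Rh1-C2 is 2.25 Å in the transition state, and Rh1-C3 is 2.15 Å at the saddle point. At the transition state C3-C2 comes to 1.43 Å; it is 1.40 Å at the start and 1.53 Å at the end. Last, the angles. The angle Rh1-H1-C2 is 88° at the saddle point, and the angle C3-Rh1-H1 measures 78° at the saddle.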